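Bonds to make and break, by label, in `N#C[C:9]1=[CH:1]CCC1=O.C[C:10](=[O:7])[O:6][OH:4]>>N#C[C@:9]12C(=O)CC[C@H:1]1[O:4]2.C[C:10]([OH:7])=[O:6]`: C9-O4, C1-O4 and H4-O7 are the three new ones, O4-H4 and O4-O6 the two that break. The step drawn here, read from left to right, is an epoxidation of an alkene by a peracid (the Prilezhaev reaction).

Left side, for later me. The alkene partner is a ring of five carbons. C9 and C1 share the ring's double bond, and three further ring atoms close the loop: two methylene carbons and a ketone carbon. The ketone carbon is bonded directly to C9. C9 also bears the cyano group, so this alkene carbon carries no hydrogen. C1 bears one hydrogen and a methylene carbon of the ring. The other molecule is peracetic acid: C10 carries a methyl group, a double bond to O7 and a single bond to O6; O6 is bonded to O4, and O4 holds H4.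

The changes, atom by atom. O4 is the oxygen that goes over to the ring carbons: O4-O6 breaks, O4-H4 breaks, and H4-O7 forms. Within the acid, C10-O7 drops to a single bond and O6-C10 rises to a double bond. On the ring, C9-C1 drops to a single bond, while C9-O4 and C1-O4 form.

New in the product is a three-membered ring of C9, C1 and O4, fused to the five-membered ring. C9 now bears the cyano group, the ketone carbon and O4; C1 bears its hydrogen and O4. The other product is acetic acid, with the former H4 on O7 and O6 as its carbonyl oxygen.

Gas phase, electronic energies, barriers from the separated molecules; the geometries come from B3LYP-D3(BJ)/def2-SVP. Between B3LYP/def2-SVP and B3LYP-D3(BJ)/def2-SVP this step's barrier moves by -4.1 kcal/mol: from 19.2 kcal/mol to 15.1 kcal/mol. Its class, 149 steps computed alike, has a median of -4.3 kcal/mol for that change, with eight of ten from -5.4 kcal/mol to -3.5 kcal/mol: this step lies inside that span. A next step of this class computed alike: its barrier at B3LYP/def2-SVP plus the class's median, give or take 1.1 kcal/mol, is what to expect at B3LYP-D3(BJ)/def2-SVP: it held in eight of ten or more of these steps. On this step itself 19.2 kcal/mol with the median added gives 14.9 kcal/mol, 0.2 kcal/mol from the 15.1 kcal/mol at B3LYP-D3(BJ)/def2-SVP: within that allowance. On the same geometries the more reliable ωB97M-V/def2-TZVP gives this step a barrier of 29.0 kcal/mol.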